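What is the barrier of the step `COC(=O)[C:7]1=[CH:5][C@H:4]2[C@@H](C)C[C@@H:8]1[O:9][C:1]2=O>>COC(=O)[C:7]1=[CH:8]C[C@H](C)[CH:4]=[CH:5]1.O=[C:1]=[O:9]`, and which number carries that name? In the reactant, C7 carries the ester group and a double bond to C5. C4 carries the carbonyl carbon C1 and stands next to the carbon with the methyl group. C8 carries the ring oxygen O9 and stands next to C7, and O9 closes the bridge to C1. The carbon ring of the reactant has six members. Two bonds break, C4-C1 and C8-O9. C4-C5 and C7-C8 rise to double bonds, and C5-C7 drops to a single bond. O9-C1 rises to a double bond, so C1 and O9 leave as carbon dioxide.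

As drawn, from left to right, this step is a retro-Diels-Alder loss of carbon dioxide from the bicyclic adduct of a 2-pyrone and an alkene.

The forecaster reasoned that two bonds would be partly broken before the new diene and carbon dioxide could repay any energy. The forecaster reasoned that forming carbon dioxide and a conjugated diene would make the step downhill in electronic energy.

As to convention, here the level is ωB97M-V/def2-TZVP//B3LYP-D3(BJ)/def2-SVP in the gas phase, energies are told in electronic energy and a barrier is measured from the reactant at its lowest located minimum, save where something else is named. The calculation finds a 38.4 kcal/mol barrier above the reactant at its lowest located minimum, in electronic energy at ωB97M-V/def2-TZVP//B3LYP-D3(BJ)/def2-SVP in the gas phase. Concerning the height of this climb, the blind forecast of 32.0 kcal/mol for the barrier in electronic energy above the reactant at its lowest located minimum at ωB97M-V/def2-TZVP//B3LYP-D3(BJ)/def2-SVP in the gas phase proved 6.4 kcal/mol too low.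

Now the kind of energy changes, with the same saddle point and the same minima. Zero-point energy is the vibrational energy that a molecule keeps even in its lowest state. With that term the climb comes to a 35.7 kcal/mol barrier above the reactant at its lowest located minimum, in electronic energy with zero-point energy at ωB97M-V/def2-TZVP//B3LYP-D3(BJ)/def2-SVP in the gas phase. Enthalpy brings a 36.1 kcal/mol barrier above the reactant at its lowest located minimum, in enthalpy at ωB97M-V/def2-TZVP//B3LYP-D3(BJ)/def2-SVP in the gas phase. Free energy in its harmonic form gives a 35.3 kcal/mol barrier above the reactant at its lowest located minimum, in free energy (harmonic, 1 atm) at ωB97M-V/def2-TZVP//B3LYP-D3(BJ)/def2-SVP in the gas phase. The other standard state gives a 35.3 kcal/mol barrier above the reactant at its lowest located minimum, in free energy (harmonic, 1 M) at ωB97M-V/def2-TZVP//B3LYP-D3(BJ)/def2-SVP in the gas phase. Treating the low modes separately gives a 35.4 kcal/mol barrier above the reactant at its lowest located minimum, in free energy (low modes after Grimme, 1 atm) at ωB97M-V/def2-TZVP//B3LYP-D3(BJ)/def2-SVP in the gas phase. Its other standard state gives a 35.4 kcal/mol barrier above the reactant at its lowest located minimum, in free energy (low modes after Grimme, 1 M) at ωB97M-V/def2-TZVP//B3LYP-D3(BJ)/def2-SVP in the gas phase.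

The level of theory is the next thing to vary, on the same geometries. Side by side, the barrier in electronic energy above the reactant at its lowest located minimum in the gas phase, always with the saddle point and the minima on both sides as optimised at B3LYP-D3(BJ)/def2-SVP, comes to 32.0 kcal/mol at B3LYP-D3(BJ)/def2-SVP, 31.4 kcal/mol at B3LYP-D3(BJ)/6-31G(d), 35.6 kcal/mol at PBE0-D3(BJ)/def2-TZVP, 39.1 kcal/mol at ωB97X-D/def2-SVP and 38.4 kcal/mol at ωB97M-V/def2-TZVP. Taking each against the geometry's level, first, going from B3LYP-D3(BJ)/def2-SVP to B3LYP-D3(BJ)/6-31G(d)//B3LYP-D3(BJ)/def2-SVP, in electronic energy in the gas phase, moves the barrier, counted from the reactant at its lowest located minimum, by 0.6 kcal/mol: the two values count as about the same. Second, going from B3LYP-D3(BJ)/def2-SVP to PBE0-D3(BJ)/def2-TZVP//B3LYP-D3(BJ)/def2-SVP, in electronic energy in the gas phase, raises the barrier, counted from the reactant at its lowest located minimum, by 3.6 kcal/mol. Third, going from B3LYP-D3(BJ)/def2-SVP to ωB97X-D/def2-SVP//B3LYP-D3(BJ)/def2-SVP, in electronic energy in the gas phase, raises the barrier, counted from the reactant at its lowest located minimum, by 7.1 kcal/mol.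

Where the step leads remains to be answered. The path has a -4.8 kcal/mol reaction energy between the minima at the two ends of the path, in electronic energy at ωB97M-V/def2-TZVP//B3LYP-D3(BJ)/def2-SVP in the gas phase. The same path has a -7.3 kcal/mol reaction energy between the minima at the two ends of the path, in electronic energy at B3LYP-D3(BJ)/def2-SVP in the gas phase. The step also has a -1.2 kcal/mol reaction energy between the separate, relaxed molecules of the two sides, in electronic energy at ωB97M-V/def2-TZVP//B3LYP-D3(BJ)/def2-SVP in the gas phase. The blind forecast of -14.0 kcal/mol for the reaction energy in electronic energy between the separate, relaxed molecules of the two sides at ωB97M-V/def2-TZVP//B3LYP-D3(BJ)/def2-SVP in the gas phase proved 12.8 kcal/mol too low.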